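`C[C:9](C)=[N+:8](c1ccccc1)[BH3-:3]`

H3-C9 has to be made and B3-H3 has to be broken in `C[C:9](C)=[N+:8](c1ccccc1)[BH3-:3]>>C[CH:9](C)[N:8](c1ccccc1)[BH2:3]`. As drawn, from left to right, this step is a hydride shift from boron to carbon in the Lewis adduct of a borane and an imine. The step starts from the Lewis adduct of the borane and the imine, and the B-N bond stays; the saddle point and the path are computed here for that adduct alone, in the gas phase.

The left side is a single molecule, `[BH3-:3][N+:8](=[C:9](C)C)c1ccccc1`, and the right side is a single molecule too, `[BH2:3][N:8](c1ccccc1)[CH:9](C)C`. H3 is the same atom on both sides, bound to B3 on the left and to C9 on the right. The adduct is drawn with a formal positive charge on N8 and a formal negative charge on B3. B3 is the boron atom of the borane part, and in the adduct it holds three hydrogens, one of them H3. N8 is the imine nitrogen and bears the phenyl ring. C9 is the imine carbon, the one with two methyl groups, and it is joined to N8 by a double bond. C9-N8 drops to a single bond in the product. With H3 on it, C9 is the carbon of an isopropyl group on N8. B3 ends with two hydrogens. The product is drawn with formal charges on none of its atoms.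

Geometries, harmonic frequencies and energies are all computed at B3LYP-D3(BJ)/def2-SVP in the gas phase; the two reaction energies told here are taken between the reactant and the product, each at its lowest located minimum, as the product side's energy less the reactant side's; the class is one in which one molecule becomes another. A correction of +2.9 kcal/mol leads from this step's reaction energy of -23.9 kcal/mol in electronic energy to -21.0 kcal/mol with zero-point energy. With the count of molecules unchanged no vibration is won from free motion or lost to it; each vibration holds zero-point energy even at absolute zero, and the correction comes from how stiff the vibrations are on either side. Leaving the class aside and counting all 14,077 computed steps in which one molecule becomes another, none larger than 26 non-hydrogen atoms, the median correction is 0.0 kcal/mol, four in five from -0.9 kcal/mol to +1.8 kcal/mol; for a step whose class is not counted, that gives: the electronic reaction energy as it stands, margin 1.8 kcal/mol. Narrowed to this class (90 counted steps) the median correction is +1.8 kcal/mol and four in five fall between +1.1 kcal/mol and +2.8 kcal/mol; this step lies over that range. With the class known, add 1.8 kcal/mol to a further step's electronic reaction energy to get the one with zero-point energy, with a margin of 1.0 kcal/mol (how far that range reaches from its median); it is the correction's spread that the margin measures: how accurate the reaction energy is at this level is another matter. On this step the coarser rule adds nothing: -23.9 kcal/mol against -21.0 kcal/mol computed, 2.9 kcal/mol apart, outside the coarser rule's margin of 1.8 kcal/mol. With the class's median instead, -23.9 kcal/mol plus 1.8 kcal/mol makes -22.1 kcal/mol, 1.1 kcal/mol away from the computed -21.0 kcal/mol, outside the class's margin of 1.0 kcal/mol; on this step the class's rule is the closer of the two.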